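`CO/[CH:7]=[CH:6]/[CH:9]=[CH2:4].C=CC(=O)[CH:2]=[CH2:1]`

Two new bonds have to be made: C4-C2 forms and C7-C1 forms. No bond is taken apart altogether. Within the diene `CO/[CH:7]=[CH:6]/[CH:9]=[CH2:4]`, C4-C9 drops to a single bond and C6-C7 drops to a single bond, while C9-C6 rises to a double bond. In the other molecule, `C=CC(=O)[CH:2]=[CH2:1]`, C2-C1 drops to a single bond. C7 carries the methoxy group, and C2 carries the carbonyl group with its second vinyl arm, which stays as it is.

What comes out of these changes? C4 is joined to C2 and C7 to C1, so a ring closes, and the product `C=CC(=O)[C@H:2]1[CH2:4][CH:9]=[CH:6][C@@H:7](OC)[CH2:1]1` is a cyclohexene with the methoxy group on C7 and the acyl group on C2.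

What does the saddle point look like? There the reacting atoms form a ring of six atoms; the approach is endo and the diene is s-cis.

At which level were the structures found, and how are the energies counted? Throughout, the level is B3LYP-D3(BJ)/def2-SVP in the gas phase and the energies are given in electronic energy, unless something else is named; a barrier is counted from the separated molecules.

How high is the barrier at the level of the geometries, and what do the other two levels give as single points on the same optimised structures? In the calculation, the barrier in electronic energy above the separated molecules in the gas phase, always with the saddle point and the minima on both sides as optimised at B3LYP-D3(BJ)/def2-SVP, comes to 10.5 kcal/mol at B3LYP-D3(BJ)/def2-SVP, 10.8 kcal/mol at PBE0-D3(BJ)/def2-TZVP and 14.5 kcal/mol at ωB97X-D/def2-SVP.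

How does the energy of the product stand against that of the two reactants? The geometry's own level yields a reaction energy of -39.4 kcal/mol in electronic energy between the separate, relaxed molecules of the two sides at B3LYP-D3(BJ)/def2-SVP in the gas phase. The single points of the second level lead to a reaction energy of -42.6 kcal/mol in electronic energy between the separate, relaxed molecules of the two sides at PBE0-D3(BJ)/def2-TZVP//B3LYP-D3(BJ)/def2-SVP in the gas phase. With the third level comes a reaction energy of -46.7 kcal/mol in electronic energy between the separate, relaxed molecules of the two sides at ωB97X-D/def2-SVP//B3LYP-D3(BJ)/def2-SVP in the gas phase.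

What remains is the shift of the barrier, level by level, in the same order. For the second level, set against B3LYP-D3(BJ)/def2-SVP, PBE0-D3(BJ)/def2-TZVP//B3LYP-D3(BJ)/def2-SVP moves the barrier, counted from the separated molecules, by 0.4 kcal/mol, which counts as about the same, both in electronic energy in the gas phase. For the third, set against B3LYP-D3(BJ)/def2-SVP, ωB97X-D/def2-SVP//B3LYP-D3(BJ)/def2-SVP raises the barrier, counted from the separated molecules, by 4.0 kcal/mol, both in electronic energy in the gas phase.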